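I start with the groups that flank each moving bond. I draw compound P here: `Cc1cc(=O)[o:1][c:9]2c1cc[c:6]([OH:5])[c:10]2-[c:3]1[c:2]([CH3:7])c2ccc(O)cc2o[c:11]1=[O:8]`. I list its neighbours. Next to the axis of compound P, C2 bears a methyl group, C11 bears a carbonyl oxygen, C6 bears a hydroxy group and C9 belongs to a fused ring. Then I draw compound Q: `CCCN(CCC)c1nc(C)[n:14][c:18]2n1n[c:21]([CH3:12])[c:17]2-[c:13]1[cH:16]cc(Cl)c[c:19]1[Cl:20]`. I do the same job for this drawing. Around C13-C17 of compound Q, C21 bears a methyl group, C18 belongs to a fused ring, C19 bears a chlorine and C16 bears a hydrogen. Now I can name the motion. Each shows a turn about the single bond between two aromatic rings, through the point where they lie in one plane.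

I set the drawings side by side. Each moving bond joins aromatic carbons. C10 and C17 each belong to a fused ring system. Now I look for the differences. Compound P has a fused system at both ends of its bond. Each of those systems holds a ring oxygen and a carbonyl group. Compound Q has a fused system at C17 alone. That system is rich in nitrogen atoms and carries an amino group with propyl chains. At C13 it has a plain benzene ring.

The flanks differ too. In compound P, H5 sits on O5, and O8 sits on C11 across the bond. O1 sits on C9, and H7 sits on the methyl group at C2. In compound Q, Cl20 sits on C19, and N14 sits on C18 across the bond. H16 sits on C16, and H12 sits on the methyl group at C21. I now have my pairs to watch.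

I fix the ground rules. The medium is the gas phase, the energy electronic, the zero the starting minimum. The neural network potential OrbMol v2 stands in for ωB97M-V/def2-TZVPD throughout; each barrier comes from one starting conformer only.

Compound P goes first. I compare the ends. The two minima of compound P lie 0.0 kcal/mol apart, too little to call one the lower. I walk the path. In the flat form of compound P C6 lines up with C11, and C9 with C2. I follow the dial. The twist about C10-C3 of compound P moves from about 55° through 16° at the saddle point to about 55°. The torsion angle C6-C10-C3-C2 of compound P measures 164° at the saddle point. I turn to my pairs. H5···O8 of compound P closes to 1.63 Å at the saddle point. At the saddle point O1···H7 of compound P is down to 2.21 Å. I inspect the hinge. C10-C3 of compound P is 1.49 Å before the turn, 1.51 Å at the saddle point and 1.49 Å after the turn. Before the turn the angle C6-C10-C3 of compound P is 123°, at the saddle point 121°, after the turn 123°. Another motion joins in. The group joined through C6-O5 of compound P turns along with it. I write down a climb of 30.0 kcal/mol to the saddle point for compound P.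

Compound Q gets the same treatment. 0.1 kcal/mol parts the two ends of compound Q, which count as level. Going through the plane brings C19 of compound Q past C18 and C16 past C21. The twist about C13-C17 of compound Q goes from about 60° before the turn to 1° at the saddle point and to about 65° after the turn. The torsion C19-C13-C17-C21 of compound Q measures -179° at the saddle point. I check the chlorine and its partner. Cl20···N14 of compound Q closes to 2.85 Å at the saddle point. Then I check the hydrogen atoms. At the saddle point H16···H12 of compound Q is down to 1.95 Å. The hinge comes next. C13-C17 of compound Q goes from 1.47 Å before the turn to 1.50 Å at the saddle point and to 1.47 Å after the turn. At the saddle point the angle C13-C17-C18 of compound Q comes to 132°; it is 127° before the turn and 127° after the turn. My notes now hold a barrier of 15.6 kcal/mol for compound Q.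

I set both climbs together. Compound Q passes over a barrier 14.4 kcal/mol lower than that of compound P. I note the frame of this comparison. In each case one way over the top was computed, and others may exist. More than the nearest groups differs between them.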